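When `[O-][N+]#CCl` meets `C#CB(OC)OC`, which ways of joining them into a new ring are open, how high is the barrier of each, and what sets their transition states apart?

The ring in which the bonds change has five atoms. Three come from `Cl[C:5]#[N+:1][O-:6]`: C5, which carries the chlorine, then N1 and O6. Two come from `COB(OC)[C:8]#[CH:9]`: C8, the substituted carbon, which carries the boron atom with its two methoxy groups, and C9, which carries hydrogen. C5 and O6 are the ends of the three-atom chain, and C8 and C9 are the ends of the triple bond, so each end of the chain has to find a partner at the triple bond, and two pairings exist.

One pairing is drawn as `Cl[C:5]#[N+:1][O-:6].COB(OC)[C:8]#[CH:9]>>COB(OC)[c:8]1[c:5](Cl)[n:1][o:6][cH:9]1`. Here C5-C8 and O6-C9 form. The substituted carbon is bonded to carbon in the product, and this is the path named substituted carbon at carbon. In `COB(OC)[c:8]1[cH:9][o:6][n:1][c:5]1Cl`, the boron-bearing C8 is bonded to the chlorine-bearing C5, and C9 with its hydrogen is bonded to O6.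

The other pairing is drawn as `Cl[C:5]#[N+:1][O-:6].COB(OC)[C:8]#[CH:9]>>COB(OC)[c:8]1[o:6][n:1][c:5](Cl)[cH:9]1`. Here C5-C9 and O6-C8 form, which gives the substituted carbon at oxygen path. In `COB(OC)[c:8]1[cH:9][c:5](Cl)[n:1][o:6]1`, the boron-bearing C8 is bonded to O6, and C9 with its hydrogen is bonded to the chlorine-bearing C5.

By bond order is meant the Wiberg bond order in the IAO basis, at B3LYP-D3(BJ)/def2-SVP. What stays open can be put as questions. How far have the new bonds come at each transition state? How high is each barrier? Does one path stand clear of the other? Do the two new bonds of a path form evenly?

Take the pairing with C8 bonded to carbon. The optimised structure has 2.32 Å for C5-C8 and 2.30 Å for O6-C9 at the transition state of the substituted carbon at carbon path. On average the two forming bonds stand at 17% of their change in bond order.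

Now the pairing with C8 bonded to oxygen. Here the calculation finds 2.23 Å for C5-C9 and 2.57 Å for O6-C8 at the transition state of the substituted carbon at oxygen path. On average the two forming bonds stand at 15% of their change in bond order.

Next come the energies. The setting, unless another is named: electronic energy, ωB97M-V/def2-TZVP//B3LYP-D3(BJ)/def2-SVP, the gas phase, with a barrier measured from the separated molecules. As for the heights of the two barriers, the barrier in electronic energy above the separated molecules at ωB97M-V/def2-TZVP//B3LYP-D3(BJ)/def2-SVP in the gas phase on the substituted carbon at oxygen path, 7.2 kcal/mol, and that on the substituted carbon at carbon path, 8.1 kcal/mol, are about the same.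

Does one path stand clear of the other? In terms of the gap, the barrier in electronic energy above the separated molecules at ωB97M-V/def2-TZVP//B3LYP-D3(BJ)/def2-SVP in the gas phase of the substituted carbon at carbon path and that of the substituted carbon at oxygen path lie 0.9 kcal/mol apart, which counts as about the same. The verdict is plain: the substituted carbon at oxygen path and the substituted carbon at carbon path lie too close to name a winner.

What separates the two transition states? On the progress of the new bonds, the mean share of their change in bond order that the two forming bonds have made at the transition state of the substituted carbon at oxygen path, 15%, and that at the transition state of the substituted carbon at carbon path, 17%, are about the same.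

The balance between the two new bonds is the next question. The synchronicity at the transition state of the substituted carbon at oxygen path, 0.74, is smaller than that at the transition state of the substituted carbon at carbon path, 0.99. At the transition state of the substituted carbon at carbon path, C5-C8 and O6-C9 are about equally far along.

As to where on the path each saddle point stands, the transition state is early in both paths.

And the two products? The reaction energy in electronic energy between the separate, relaxed molecules of the two sides at ωB97M-V/def2-TZVP//B3LYP-D3(BJ)/def2-SVP in the gas phase on the substituted carbon at oxygen path, -91.5 kcal/mol, and that on the substituted carbon at carbon path, -91.3 kcal/mol, are about the same.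

Last comes the pair of barriers from the geometry calculations: the barrier in electronic energy above the separated molecules at B3LYP-D3(BJ)/def2-SVP in the gas phase on the substituted carbon at carbon path, 3.4 kcal/mol, is higher than that on the substituted carbon at oxygen path, 1.9 kcal/mol.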